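The furan `CO[c:5]1[cH:2][cH:6]o[cH:9]1` carries a methoxy group on C5, and C5 is bonded to both C9 and C2. The aldehyde `C1COC([CH:7]=[O:1])O1` holds the 1,3-dioxolan-2-yl group on its carbonyl carbon C7, and the aldehyde `CC(=O)OC[CH:7]=[O:1]` holds the acetoxymethyl group at the same position. The carbon attached to C7 bears two ring oxygens in the first group and one ester oxygen in the second. The reaction of the first aldehyde is drawn as `CO[c:5]1[cH:2][cH:6]o[cH:9]1.C1COC([CH:7]=[O:1])O1>>CO[C:5]1=[CH:2][C@@H:6]2O[C@H:9]1[C@H:7](C1OCCO1)[O:1]2`. C9-C7 and C6-O1 form, and the reacting atoms make a ring of six atoms in an endo transition state in both members. C5-C2 rises to a double bond, and C7-O1 drops to a single bond. The one change between the two reactions sits on C7, an atom that gains a bond.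

From these structures the forecaster reasoned that the barrier would depend mostly on how electrophilic C7 is. It expected the two oxygens of the 1,3-dioxolan-2-yl group to pull on C7 harder than the single oxygen of the acetoxymethyl group, whose withdrawing effect should be spread partly over the acyl fragment. The forecaster judged that the 1,3-dioxolan-2-yl group would pay a small penalty for its size in the endo arrangement, while the flexible acetoxy group should pay less. The forecaster concluded that the electronic effect would outweigh that penalty and give the 1,3-dioxolan-2-yl member the lower barrier. The forecaster assumed that both groups would act only inductively, so it expected the gap to stay limited.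

Unless something else is named, barriers are counted from the separated molecules and given in electronic energy, in the gas phase, at ωB97M-V/def2-TZVP//B3LYP-D3(BJ)/def2-SVP. The direction of the effect comes first. The blind forecast that the 1,3-dioxolan-2-yl member would have the lower barrier holds: the barrier in electronic energy above the separated molecules at ωB97M-V/def2-TZVP//B3LYP-D3(BJ)/def2-SVP in the gas phase for the acetoxymethyl member, 18.7 kcal/mol, is higher than that for the 1,3-dioxolan-2-yl member, 15.8 kcal/mol. As for the size of the difference, the blind forecast of 1.5 kcal/mol for the gap by which the 1,3-dioxolan-2-yl member would lie below the other, both barriers taken in electronic energy above the separated molecules at ωB97M-V/def2-TZVP//B3LYP-D3(BJ)/def2-SVP in the gas phase, came out 1.4 kcal/mol too small, which counts as a hit. With the acetoxymethyl group exchanged for the 1,3-dioxolan-2-yl group on C7, the barrier in electronic energy above the separated molecules at ωB97M-V/def2-TZVP//B3LYP-D3(BJ)/def2-SVP in the gas phase of the 1,3-dioxolan-2-yl member lies 2.9 kcal/mol below that of the acetoxymethyl member.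

Attention now turns to the transition state of each member. Bond orders are Wiberg bond orders in the IAO basis and charges are IAO charges, at B3LYP-D3(BJ)/def2-SVP. The bond to ask about next is C9-C7, which closes on the carbon bearing the changed group, and then C6-O1, which closes on the carbonyl oxygen. The two members are about the same in the C9-C7 distance, the C6-O1 distance, the charge on C9, the charge on C6, the charge on C7 and the charge on O1, all at the transition state. Each member has its own balance between the two forming bonds. At the transition state of the acetoxymethyl member, C9-C7 is further along than C6-O1. At the transition state of the 1,3-dioxolan-2-yl member, C6-O1 is less advanced than C9-C7. Along the reaction path, the transition state is central in both members.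

The step ends at the products `COC1=C[C@@H]2O[C@H]1[C@H](C1OCCO1)O2` and `COC1=C[C@H]2O[C@@H](COC(C)=O)[C@@H]1O2`. The reaction energy in electronic energy between the separate, relaxed molecules of the two sides at ωB97M-V/def2-TZVP//B3LYP-D3(BJ)/def2-SVP in the gas phase for the 1,3-dioxolan-2-yl member, -8.6 kcal/mol, is lower than that for the acetoxymethyl member, -7.1 kcal/mol. A final comparison returns to the barriers. The barrier in electronic energy above the separated molecules at B3LYP-D3(BJ)/def2-SVP in the gas phase for the 1,3-dioxolan-2-yl member, 12.7 kcal/mol, is lower than that for the acetoxymethyl member, 15.6 kcal/mol.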